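`CC1(C)C[C@H:5]2[C:7](=O)[O:4][C@@H:2]1[CH:3]=[CH:8]2`

Straight from the drawing: the ring carbon with two methyl groups sits next to C2, and a methylene sits next to C5, in `CC1(C)C[C@H:5]2[C:7](=O)[O:4][C@@H:2]1[CH:3]=[CH:8]2>>O=[C:7]=[O:4].CC1(C)C[CH:5]=[CH:8][CH:3]=[CH:2]1`. As drawn, from left to right, this step is a retro-Diels-Alder loss of carbon dioxide from the bicyclic adduct of a 2-pyrone and an alkene. The starting bicycle `CC1(C)C[C@@H:5]2[CH:8]=[CH:3][C@H:2]1[O:4][C:7]2=O` has C2 and C5 as its bridgeheads, each with one hydrogen. Three two-atom bridges join them: the alkene C8-C3, the ester link O4-C7, and the methylene with the dimethyl carbon. Any two of these bridges make a six-membered ring. C7 is the carbonyl carbon, O4 the ester oxygen on C2. Two bonds break: C5-C7 and C2-O4. The departing molecule `O=[C:7]=[O:4]` is C7 with its carbonyl oxygen and O4, and O4-C7 rises to a double bond. Left behind is the six-membered ring of `CC1(C)[CH:2]=[CH:3][CH:8]=[CH:5]C1`, made of C2, C3, C8, C5, the methylene and the dimethyl carbon. Note for later: C5-C8 and C3-C2 each rise to a double bond, and C8-C3 drops to a single bond. C2 and C5 are now the two ends of the diene, each still with its one hydrogen. A barrier is counted from the reactant at its lowest located minimum; a solvent model enters by single points alone, on the geometries optimised in the gas phase; one level serves throughout, B3LYP-D3(BJ)/def2-SVP, and the energies are electronic. From the gas phase to a conductor-like polarizable continuum model of toluene this step's barrier goes from 32.1 kcal/mol to 31.1 kcal/mol, a shift of -1.0 kcal/mol with the change of medium. With 400 steps of this class counted, this change of medium moves the barrier by -0.9 kcal/mol in the median; -1.2 kcal/mol to -0.3 kcal/mol covers eight of ten steps; this step belongs to those counted and lies within that span. For a further step that belongs to this class, take 0.9 kcal/mol off the value in the gas phase, and the result estimates that step's barrier in the conductor-like model of toluene; the margin that goes with the estimate is 0.6 kcal/mol, the span's greatest distance from the median; the margin tells how well the one medium's barrier can stand in for the other's, nothing on the continuum model's accuracy; with 0.6 kcal/mol of margin on 0.9 kcal/mol, eight cases of ten share the sign of the shift, while its size runs from -1.2 kcal/mol to -0.3 kcal/mol. On the present step 32.1 kcal/mol less 0.9 kcal/mol comes out at 31.2 kcal/mol; computed in the conductor-like model of toluene, the barrier is 31.1 kcal/mol; the gap, 0.1 kcal/mol, lies inside the margin; had nothing been taken off, 1.0 kcal/mol would lie between the two. On the same geometries the more reliable ωB97M-V/def2-TZVP gives this step a gas-phase barrier of 39.1 kcal/mol.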